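Which bonds have to be made and broken in `N#CC[C:4](CC#N)=[O+:2][O-:3].CC(C)[OH:8]>>CC(C)[O:8][C:4](CC#N)(CC#N)[O:2][OH:3]`, and what stands at the reacting atoms? The step drawn here, read from left to right, is an addition of the O-H bond of a single water or alcohol molecule across a carbonyl oxide, computed in the gas phase.

C4-O8 and O3-H8 have to be made, and O8-H8 has to be broken. The left side holds two molecules. The first is the carbonyl oxide, a chain of the three atoms C4, O2 and O3, in which C4-O2 is drawn as a double bond, O2 carries the formal positive charge and the terminal O3 the formal negative charge. C4 bears two cyanomethyl groups, so its two substituents are identical. The second molecule is isopropyl alcohol, whose oxygen O8 carries H8 and is bonded to the central carbon of the isopropyl group. The right side holds one neutral molecule. H8 passes from O8 to O3, which becomes the terminal oxygen of a hydroperoxide group. O8 binds C4 as the oxygen of an isopropoxy group. C4-O2 drops to a single bond, and the formal charges on O2 and O3 are gone. In the product C4 carries four single bonds: to O8, to O2 and to the two cyanomethyl groups.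

The comparison is of electronic energies in the gas phase; both levels are run on one set of geometries, from B3LYP-D3(BJ)/def2-SVP; by reaction energy is meant the difference between the separate, relaxed molecules of the two sides. At B3LYP/def2-SVP this step's reaction energy is -46.1 kcal/mol; at B3LYP-D3(BJ)/def2-SVP it is -52.9 kcal/mol; the shift is -6.8 kcal/mol. For this class (124 counted steps), the same change of level shifts the reaction energy by -4.9 kcal/mol in the median, by -6.9 kcal/mol to -2.9 kcal/mol in eight of ten; this step, one of those counted, lies inside that span. Given a further step of the class, take 4.9 kcal/mol off the value at B3LYP/def2-SVP, and the result estimates that step's reaction energy at B3LYP-D3(BJ)/def2-SVP, allowing 2.0 kcal/mol, as far as that span reaches from the median; the margin tells how well the one level can stand in for the other in this class, not how accurate either is. Worked on this step, -46.1 kcal/mol less 4.9 kcal/mol makes -51.0 kcal/mol, against -52.9 kcal/mol at B3LYP-D3(BJ)/def2-SVP, 1.9 kcal/mol away, inside the margin; without the median shift the two values lie 6.8 kcal/mol apart.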